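The forecaster saw the structures, the bonds that change and the question asked, and it saw no number of the calculation. The reaction as drawn is `Br[C:7]([CH:9]=[CH2:5])=[CH2:2].Fc1c(F)c(F)c(C[CH:1]=[O:6])c(F)c1F>>Fc1c(F)c(F)c(C[C@H:1]2[CH2:5][CH:9]=[C:7](Br)[CH2:2][O:6]2)c(F)c1F`. As drawn, from left to right, this step is a hetero-Diels-Alder reaction of a diene with a heterodienophile. Partner A is `[CH2:5]=[CH:9][C:7](=[CH2:2])Br`, which bears C2, C5, C7 and C9, and partner B is `[O:6]=[CH:1]Cc1c(F)c(F)c(F)c(F)c1F`, which bears C1 and O6.

Partner A is a chain of four carbons with two double bonds, with C2 and C5 at its ends and a bromine on C7. Partner B has a carbon-oxygen double bond, C1-O6, and C1 bears a methylene group joined to a pentafluorophenyl ring. Two bonds form, C5-C1 and C2-O6. The product is a six-membered ring made up of C1, C5, C9, C7, C2 and O6, with the bromine still on C7. In that ring C9-C7 rises to a double bond, while C5-C9, C7-C2 and C1-O6 each drop to a single bond.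

The forecaster judged the carbonyl group of this aldehyde a poor dienophile in an uncatalysed reaction. It expected the pentafluorophenyl group to make the aldehyde only a somewhat better acceptor from its place one carbon away from the carbonyl. The bromine on C7 was expected to deactivate the diene mildly and to polarise it. The forecaster inferred a definite height for the barrier from these points. It reasoned that C1 should be the electrophilic centre and, probably mistakenly, that C5 should be the more nucleophilic diene end, remote from the bromine; a bromine on C7 would normally make C2 the more nucleophilic end. The forecaster expected C5-C1 to be the tighter contact. The forecaster reasoned that oxygen would be a weak nucleophile here, so C2-O6 should stay long in the transition state. The forecaster concluded that the transition state would be early, given the long C2-O6 contact.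

Now the calculation. Here the level is ωB97M-V/def2-TZVP//B3LYP-D3(BJ)/def2-SVP in the gas phase, energies are told in electronic energy and a barrier is measured from the separated molecules, save where something else is named. This step's numbers are for its exo transition state. The step as drawn has a reaction energy that comes to -30.0 kcal/mol in electronic energy between the separate, relaxed molecules of the two sides at ωB97M-V/def2-TZVP//B3LYP-D3(BJ)/def2-SVP in the gas phase. The next quantity to settle is the height of the climb. With the saddle point and the minima on both sides kept as optimised at B3LYP-D3(BJ)/def2-SVP, the barrier in electronic energy above the separated molecules in the gas phase comes to 22.3 kcal/mol at B3LYP-D3(BJ)/def2-SVP, 25.4 kcal/mol at B3LYP-D3(BJ)/def2-TZVP, 24.4 kcal/mol at M06-2X/6-31G(d), 28.5 kcal/mol at ωB97X-D/def2-TZVP and 27.8 kcal/mol at ωB97M-V/def2-TZVP. The blind forecast of 28.5 kcal/mol for the barrier in electronic energy above the separated molecules at ωB97M-V/def2-TZVP//B3LYP-D3(BJ)/def2-SVP in the gas phase was 0.7 kcal/mol too high, which counts as a hit.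

Two energies describe the encounter at the top of that climb. Bending the partners into shape comes at a cost: the electronic distortion energy of partner B at B3LYP-D3(BJ)/def2-SVP in the gas phase, 15.1 kcal/mol, is smaller than that of partner A, 25.2 kcal/mol. Against this stands an electronic interaction energy of -17.9 kcal/mol between the two distorted partners at the transition state at B3LYP-D3(BJ)/def2-SVP in the gas phase. The orbitals of the separate partners enter as well: the gap from the HOMO of partner B to the LUMO of partner A at B3LYP-D3(BJ)/def2-SVP, 6.0 eV, is larger than the gap from the HOMO of partner A to the LUMO of partner B at B3LYP-D3(BJ)/def2-SVP, 5.6 eV.

The geometry comes next. The new carbon-carbon bond finishes with a C5-C1 distance of 1.53 Å at the product end of the path. The optimised transition state has a C5-C1 distance of 2.09 Å at the transition state. The forecast of 2.02 Å for C5-C1 was 0.07 Å too short, which counts as a hit. The new carbon-oxygen bond finishes with a C2-O6 distance of 1.41 Å at the product end of the path. The same saddle structure, at the transition state, shows a C2-O6 distance of 2.02 Å at the transition state. The forecast of 2.45 Å for C2-O6 was 0.43 Å too long.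

The remaining question is how far the bonds have come at that point. Bond orders are Wiberg bond orders in the IAO basis and charges are IAO charges, at B3LYP-D3(BJ)/def2-SVP. In the optimised structure, the bond order of C5-C1 at the transition state, 0.43, is larger than that of C2-O6, 0.36. The bonds of the original framework stand at a C1-O6 bond order of 1.47 at the transition state, a C5-C9 bond order of 1.44 and a C7-C2 bond order of 1.46. In progress along the path, C5-C1 has made 44% of its change in bond order, and C2-O6 has made 37% of its change in bond order. The two forming bonds have made 40% of their change in bond order on average, with a synchronicity of 0.91 at the transition state. Charge moves between the partners as well: partner A has given up 0.19 e of charge at the transition state, and partner B has taken up 0.19 e of charge at the transition state. The path runs in one stage. As for where the transition state lies on that path, the blind forecast that the transition state would be early does not hold: the transition state is central.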